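A: Start at the structures: `COC/[C:4](=[CH:6]/[C:9](C)=[N:7]/C)[CH3:1]>>COC[C:4](/[CH:6]=[C:9](/C)[NH:7]C)=[CH2:1]`. C4 carries C1, a methyl group in the reactant, and it also carries a methoxymethyl group. C4 is joined to C6, a carbon with one hydrogen, and C6 is joined to C9, which has a methyl group of its own. C9 is double-bonded to N7, and N7 bears a methyl group.

B: Which bonds have to change to get from the left side to the right?

A: H1 moves from C1 to N7, so H1-C1 breaks and H1-N7 forms. C1-C4 rises to a double bond and C6-C9 rises to a double bond. C4-C6 drops to a single bond and C9-N7 drops to a single bond.

A: The step drawn here, read from left to right, is a [1,5] sigmatropic shift of hydrogen from a methyl group, cis to the imine carbon and facing the lone pair of nitrogen, to the nitrogen of a 1-azadiene, giving a dienamine.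

B: How high is the barrier to that shift, and what is the reaction energy? And how far do those two numbers differ from level to level?

A: The saddle point and the minima on both sides were optimised at B3LYP-D3(BJ)/def2-SVP, and every other level here is a single point on those structures. The setting, unless another is named: electronic energy, B3LYP-D3(BJ)/def2-SVP, the gas phase, with a barrier measured from the reactant at its lowest located minimum. For this step the calculation gives a 22.3 kcal/mol barrier at B3LYP-D3(BJ)/def2-SVP in the gas phase, in electronic energy, above the reactant at its lowest located minimum. Alongside it stands a -2.7 kcal/mol reaction energy at B3LYP-D3(BJ)/def2-SVP in the gas phase, in electronic energy, between the reactant and the product, each at its lowest located minimum.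

B: Now a different basis set for the same structures: B3LYP-D3(BJ)/def2-TZVP?

A: That single point has a 24.3 kcal/mol barrier at B3LYP-D3(BJ)/def2-TZVP//B3LYP-D3(BJ)/def2-SVP in the gas phase, in electronic energy, above the reactant at its lowest located minimum. With it comes a -1.4 kcal/mol reaction energy at B3LYP-D3(BJ)/def2-TZVP//B3LYP-D3(BJ)/def2-SVP in the gas phase, in electronic energy, between the reactant and the product, each at its lowest located minimum. Set against B3LYP-D3(BJ)/def2-SVP, B3LYP-D3(BJ)/def2-TZVP//B3LYP-D3(BJ)/def2-SVP raises the barrier, counted from the reactant at its lowest located minimum, by 2.0 kcal/mol; both barriers are in electronic energy in the gas phase.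

B: The same basis set with another functional, then: ωB97X-D/def2-TZVP?

A: Here the saddle point lies at a 25.9 kcal/mol barrier at ωB97X-D/def2-TZVP//B3LYP-D3(BJ)/def2-SVP in the gas phase, in electronic energy, above the reactant at its lowest located minimum. The product comes with a -0.2 kcal/mol reaction energy at ωB97X-D/def2-TZVP//B3LYP-D3(BJ)/def2-SVP in the gas phase, in electronic energy, between the reactant and the product, each at its lowest located minimum. Set against B3LYP-D3(BJ)/def2-SVP, ωB97X-D/def2-TZVP//B3LYP-D3(BJ)/def2-SVP raises the barrier, counted from the reactant at its lowest located minimum, by 3.6 kcal/mol; both barriers are in electronic energy in the gas phase.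

B: What about a third basis set, in B3LYP/6-31G(d)?

A: This single point yields a 26.9 kcal/mol barrier at B3LYP/6-31G(d)//B3LYP-D3(BJ)/def2-SVP in the gas phase, in electronic energy, above the reactant at its lowest located minimum. Next to it is a 2.7 kcal/mol reaction energy at B3LYP/6-31G(d)//B3LYP-D3(BJ)/def2-SVP in the gas phase, in electronic energy, between the reactant and the product, each at its lowest located minimum. Set against B3LYP-D3(BJ)/def2-SVP, B3LYP/6-31G(d)//B3LYP-D3(BJ)/def2-SVP raises the barrier, counted from the reactant at its lowest located minimum, by 4.6 kcal/mol; both barriers are in electronic energy in the gas phase.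

B: And with that basis set, M06-2X/6-31G(d)?

A: The structures then carry a 27.6 kcal/mol barrier at M06-2X/6-31G(d)//B3LYP-D3(BJ)/def2-SVP in the gas phase, in electronic energy, above the reactant at its lowest located minimum. Beside it we have a 2.0 kcal/mol reaction energy at M06-2X/6-31G(d)//B3LYP-D3(BJ)/def2-SVP in the gas phase, in electronic energy, between the reactant and the product, each at its lowest located minimum. Set against B3LYP-D3(BJ)/def2-SVP, M06-2X/6-31G(d)//B3LYP-D3(BJ)/def2-SVP raises the barrier, counted from the reactant at its lowest located minimum, by 5.3 kcal/mol; both barriers are in electronic energy in the gas phase.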